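Let us start where nothing has happened yet, with two separate molecules lying side by side. One is `Cl[C:9]#[N+:5][O-:3]`, a chain in which a chlorine sits on C9, C9 is drawn with a triple bond to N5, and N5 carries O3. Note the formal charges as drawn: plus on N5, minus on O3. The other is `CC(=O)O[C:1]1=[CH:2]CCCC1`, a six-membered carbon ring with one double bond, C1-C2. C1 bears the acetoxy group, and C2 bears a hydrogen.

Now look at the product, `CC(=O)O[C@:1]12CCCC[C@H:2]1[O:3][N:5]=[C:9]2Cl`. What has to happen to get there? Two new bonds are needed. C9-C1 forms, and O3-C2 forms. The triple bond C9-N5 drops to a double bond, and C1-C2 drops to a single bond. Trace the reacting atoms round, C1, C2, O3, N5, C9, and you see a ring of five atoms at the transition state. In the product, a new ring containing oxygen and nitrogen shares the C1-C2 edge with the old carbocycle.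

That leaves you with questions which the drawings cannot settle. How high is the climb? Where on the path does the transition state lie? How do the two new bonds develop along the way? We walk the path from the reactant end and look.

Two conventions are needed for the walk. On energies, the level is B3LYP-D3(BJ)/def2-SVP in the gas phase and the energies are given in electronic energy, unless something else is named; a barrier is counted from the complex of the two partners. On bonding, by bond order is meant the Wiberg bond order in the IAO basis, by charge the IAO charge.

Where do the four ends stand at the start of the stretch? Keep your eye on the two gaps that have to close: at 1% of the stretch of the path in which the bonds change the electronic energy at B3LYP-D3(BJ)/def2-SVP in the gas phase is 10.2 kcal/mol above the complex of the two partners, with C9-C1 at 2.58 Å (bond order 0.05), O3-C2 at 2.61 Å (0.05).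

How high is the top of the path? The computed profile has a barrier in electronic energy above the complex of the two partners at B3LYP-D3(BJ)/def2-SVP in the gas phase that comes to 14.7 kcal/mol. Beside it, on the same geometries, stands a barrier in electronic energy above the complex of the two partners at ωB97M-V/def2-TZVP//B3LYP-D3(BJ)/def2-SVP in the gas phase that comes to 17.2 kcal/mol.

And where does that top lie? In the calculation the transition state comes at 28% of the stretch of the path in which the bonds change. You can also ask the bonds themselves, and then judged by how far the bond changes have come, the transition state is early.

Do the changes come in one sweep or in separate episodes? Here along the path the bonds change in one stage. For each new bond you can mark its midpoint: C9-C1 reaches half of its change at 44% of the stretch of the path in which the bonds change, and O3-C2 reaches half of its change at 52% of that stretch.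

Now move on past the top, toward the product end. Look again at the same two contacts, and look at where the energy stands against the complex you began with: at 75% of the stretch of the path in which the bonds change the electronic energy at B3LYP-D3(BJ)/def2-SVP in the gas phase is 10.9 kcal/mol below the complex of the two partners, with C9-C1 at 1.71 Å (bond order 0.84), O3-C2 at 1.95 Å (0.65).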